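`[CH2:5]=[N+:9]=[N-:1].CS(=O)(=O)[C:8]#[N:3]`

C5-C8 and N1-N3 are the two bonds to be made in `[CH2:5]=[N+:9]=[N-:1].CS(=O)(=O)[C:8]#[N:3]>>CS(=O)(=O)[C:8]1=[N:3][N:1]=[N:9][CH2:5]1`. As drawn, from left to right, this step is a 1,3-dipolar cycloaddition of a diazo compound to a nitrile.

What are the two molecules on the left? Diazomethane is a chain of three heavy atoms, C5, N9 and N1, joined by double bonds, with a formal positive charge on N9 and a formal negative charge on N1. Its partner is methanesulfonyl cyanide, in which C8 is triple-bonded to N3.

What stands on the right? One molecule: a ring of five atoms running C8, N3, N1, N9, C5 and back to C8, with no formal charges.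

What becomes of the multiple bonds? No bond breaks outright. C5-N9 drops to a single bond, and C8-N3, a triple bond on the left, is a double bond in the ring.

What sits at the carbons of the new ring? C5 bears two hydrogens, and C8 bears the sulfur of a methylsulfonyl group.

Each reaction energy is taken between the separate, relaxed molecules of the two sides; the geometries come from B3LYP-D3(BJ)/def2-SVP and stay the same at both levels; all energies are electronic energies in the gas phase. This step's reaction energy is -18.0 kcal/mol at B3LYP/def2-SVP and -23.2 kcal/mol at B3LYP-D3(BJ)/def2-SVP, a shift of -5.2 kcal/mol. Within the class, over 63 counted steps, the median shift is -6.5 kcal/mol, with eight of ten between -8.5 kcal/mol and -5.0 kcal/mol; among those counted, this step lies inside that span. On a further step of the class, take 6.5 kcal/mol off its reaction energy at B3LYP/def2-SVP to estimate the one at B3LYP-D3(BJ)/def2-SVP, give or take 2.0 kcal/mol (how far that span reaches from its median); the margin tells how well the one level can stand in for the other in this class, not how accurate either is. This step by the rule: -18.0 kcal/mol less 6.5 kcal/mol comes to -24.5 kcal/mol, against -23.2 kcal/mol at B3LYP-D3(BJ)/def2-SVP, a gap of 1.3 kcal/mol, inside the margin.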